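`C[c:5]1[n:4][n:2][n:9](-c2c(F)c(F)c(F)c(F)c2F)[n:7]1`

The reactant is a five-membered ring of four nitrogen atoms and one carbon atom. C5 carries a methyl group and has N4 and N7 as its ring neighbours. N9 carries a phenyl ring with five fluorine atoms and has N2 and N7 as its ring neighbours. N7 therefore stands between the two substituted ring atoms, while N2 and N4 are bonded to each other. The step runs `C[c:5]1[n:4][n:2][n:9](-c2c(F)c(F)c(F)c(F)c2F)[n:7]1>>C[C:5]#[N+:7][N-:9]c1c(F)c(F)c(F)c(F)c1F.[N:4]#[N:2]`. As drawn, from left to right, this step is a loss of dinitrogen from a 2,5-disubstituted tetrazole to a nitrile imine. Two bonds break, C5-N4 and N9-N2, and the pair N2 and N4 leaves as dinitrogen, `N#N`. The open chain `C[C:5]#[N+:7][N-:9]c1c(F)c(F)c(F)c(F)c1F` remains, with C5-N7 drawn as a triple bond, a positive formal charge on N7 and a negative formal charge on N9.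

The saddle point between these structures and the minima on both sides were optimised at B3LYP-D3(BJ)/def2-SVP in the gas phase. Every other level here is a single point on those geometries. How far does going to each of those levels shift the barrier? How high is the barrier at each level? And how large is the reaction energy at each? Barriers are counted from the reactant at its lowest located minimum; unless something else is named they are given in electronic energy, in the gas phase, at B3LYP-D3(BJ)/def2-SVP.

Take the basis set first: in electronic energy in the gas phase, the change from B3LYP-D3(BJ)/def2-SVP to B3LYP-D3(BJ)/6-31G(d)//B3LYP-D3(BJ)/def2-SVP moves the barrier, counted from the reactant at its lowest located minimum, by 0.4 kcal/mol, which counts as about the same. With the basis set kept, in electronic energy in the gas phase, the change from B3LYP-D3(BJ)/def2-SVP to B3LYP/def2-SVP//B3LYP-D3(BJ)/def2-SVP moves the barrier, counted from the reactant at its lowest located minimum, by 0.0 kcal/mol, which counts as about the same. With both changed at once, in electronic energy in the gas phase, the change from B3LYP-D3(BJ)/def2-SVP to B3LYP/6-31G(d)//B3LYP-D3(BJ)/def2-SVP moves the barrier, counted from the reactant at its lowest located minimum, by 0.4 kcal/mol, which counts as about the same. A different functional and basis set come at the end of the series: in electronic energy in the gas phase, the change from B3LYP-D3(BJ)/def2-SVP to ωB97X-D/6-311+G(d,p)//B3LYP-D3(BJ)/def2-SVP raises the barrier, counted from the reactant at its lowest located minimum, by 7.1 kcal/mol.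

Now the barriers themselves, in the same order. At the geometry's own level, the calculation gives a 32.5 kcal/mol barrier in electronic energy above the reactant at its lowest located minimum at B3LYP-D3(BJ)/def2-SVP in the gas phase. Next comes a 32.2 kcal/mol barrier in electronic energy above the reactant at its lowest located minimum at B3LYP-D3(BJ)/6-31G(d)//B3LYP-D3(BJ)/def2-SVP in the gas phase. The series continues with a 32.5 kcal/mol barrier in electronic energy above the reactant at its lowest located minimum at B3LYP/def2-SVP//B3LYP-D3(BJ)/def2-SVP in the gas phase. Then stands a 32.1 kcal/mol barrier in electronic energy above the reactant at its lowest located minimum at B3LYP/6-31G(d)//B3LYP-D3(BJ)/def2-SVP in the gas phase. The final entry is a 39.6 kcal/mol barrier in electronic energy above the reactant at its lowest located minimum at ωB97X-D/6-311+G(d,p)//B3LYP-D3(BJ)/def2-SVP in the gas phase.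

What separates the two sides of the equation at these levels? The geometry's own level yields a reaction energy in electronic energy between the separate, relaxed molecules of the two sides at B3LYP-D3(BJ)/def2-SVP in the gas phase that comes to 14.2 kcal/mol. Next comes a reaction energy in electronic energy between the separate, relaxed molecules of the two sides at B3LYP-D3(BJ)/6-31G(d)//B3LYP-D3(BJ)/def2-SVP in the gas phase that comes to 16.5 kcal/mol. The series continues with a reaction energy in electronic energy between the separate, relaxed molecules of the two sides at B3LYP/def2-SVP//B3LYP-D3(BJ)/def2-SVP in the gas phase that comes to 10.3 kcal/mol. Then stands a reaction energy in electronic energy between the separate, relaxed molecules of the two sides at B3LYP/6-31G(d)//B3LYP-D3(BJ)/def2-SVP in the gas phase that comes to 12.6 kcal/mol. The final entry is a reaction energy in electronic energy between the separate, relaxed molecules of the two sides at ωB97X-D/6-311+G(d,p)//B3LYP-D3(BJ)/def2-SVP in the gas phase that comes to 15.6 kcal/mol.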